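What changes in this molecule as it closes, and how high is the barrier?

Start with the groups at the reacting atoms, and keep the drawing in view: `C[C:8](C)=[C:4](N)/[N:6]=[CH:9]\N>>C[C:8]1(C)[C:4](N)=[N:6][CH:9]1N`. A carbon-carbon bond forms, a carbon-nitrogen single bond becomes a double bond, a carbon-carbon double bond becomes a single bond and a carbon-nitrogen double bond becomes a single bond: this step and the other members of its class, steps that start from one molecule, taken from a public data set and computed anew, share this pattern of bonds. The sorting looks at the changing bonds and at which of them share an atom, at nothing beyond in the molecule; the members hold up to 10 non-hydrogen atoms.

The reactant is an open chain of four reacting atoms, C8, C4, N6 and C9, with a carbon-carbon double bond at one end and a carbon-nitrogen double bond at the other. Two methyl groups sit on C8. An amino group sits on C4, the carbon next to N6. N6 carries no group of its own. C9 carries one hydrogen and a second amino group. The two ends of the chain are C8 and C9, and these are the atoms that join. C8-C9 forms as a new bond. C4-C8 drops to a single bond, C4-N6 rises to a double bond and C9-N6 drops to a single bond. The product holds a new four-membered ring of C8, C4, N6 and C9. In it C8 bears four carbons, C9 bears C8, N6, its hydrogen and its amino group, and C4 bears its amino group beside the double bond to N6.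

B3LYP-D3(BJ)/def2-SVP, gas phase, for energies, geometries and harmonic frequencies alike; in this class one molecule passes through the saddle point, and both barriers count from the minimum at the reactant end of the path. The zero-point energy is the vibrational energy left at absolute zero; the saddle point's share less the starting point's is added to the electronic barrier. In electronic energy the barrier is 43.9 kcal/mol, with zero-point energy 42.8 kcal/mol: this step's correction comes to -1.1 kcal/mol. 190 of this class's steps give a median correction of -0.9 kcal/mol; their middle four fifths span -1.7 kcal/mol to -0.4 kcal/mol; the step told here lies inside that range. With 0.9 kcal/mol taken off, the electronic barrier met the barrier with zero-point energy within 0.8 kcal/mol in at least four of five counted steps; the same serves for a further step of the class. What the median correction gives here, 43.0 kcal/mol, misses the computed 42.8 kcal/mol by 0.2 kcal/mol: inside the margin.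

How often such an estimate holds was counted on some computed cases of the class; for further cases it may hold less often.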